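Look at this step with me: `C/[CH:8]=[CH:7]/CC#N.CC(C)[C:5](=[O:3])[O:6][OH:10]>>C[C@@H:8]1[C@@H:7](CC#N)[O:10]1.CC(C)[C:5]([OH:3])=[O:6]`. Which bonds have to be made and broken? O10 has to bond to both alkene carbons, so C8-O10 forms and C7-O10 forms. H10 has to end up on O3, so H10-O3 forms. O10 gives up its two old partners: O10-H10 breaks and O10-O6 breaks. What else do the drawn structures demand? C8-C7 drops to a single bond, C5-O3 drops to a single bond, and O6-C5 rises to a double bond. On the right, you can see that C8, C7 and O10 make a three-membered ring, with the methyl group on C8 and the methylene carrying the cyano group on C7.

As drawn, from left to right, this step is an epoxidation of an alkene by a peracid (the Prilezhaev reaction).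

That much you can read off the drawing. Two questions stay open. How high is the barrier, and how far does that number differ from level to level? The saddle point and the minima on both sides were optimised at B3LYP-D3(BJ)/def2-SVP, and every other level you meet today is a single point on those geometries.

Start with the level of the geometry. Here the level is B3LYP-D3(BJ)/def2-SVP in the gas phase, energies are told in electronic energy and a barrier is measured from the separated molecules, save where something else is named. The calculation gives a 12.4 kcal/mol barrier above the separated molecules, in electronic energy at B3LYP-D3(BJ)/def2-SVP in the gas phase. And the two sides of the step? For them you have a reaction energy that comes to -49.4 kcal/mol between the separate, relaxed molecules of the two sides, in electronic energy at B3LYP-D3(BJ)/def2-SVP in the gas phase.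

Now keep the functional and change the basis set, which brings you to B3LYP-D3(BJ)/def2-TZVP. What happens to the barrier? You now read a 14.2 kcal/mol barrier above the separated molecules, in electronic energy at B3LYP-D3(BJ)/def2-TZVP//B3LYP-D3(BJ)/def2-SVP in the gas phase. The two sides stand at a reaction energy that comes to -46.2 kcal/mol between the separate, relaxed molecules of the two sides, in electronic energy at B3LYP-D3(BJ)/def2-TZVP//B3LYP-D3(BJ)/def2-SVP in the gas phase. How large is the shift in the barrier? In electronic energy in the gas phase, the change from B3LYP-D3(BJ)/def2-SVP to B3LYP-D3(BJ)/def2-TZVP//B3LYP-D3(BJ)/def2-SVP raises the barrier, counted from the separated molecules, by 1.8 kcal/mol.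

Next, go back to the basis set of the geometry and take another functional, which is ωB97X-D/def2-SVP. What do you read there? On those same geometries you find a 22.6 kcal/mol barrier above the separated molecules, in electronic energy at ωB97X-D/def2-SVP//B3LYP-D3(BJ)/def2-SVP in the gas phase. For the two sides you find a reaction energy that comes to -55.1 kcal/mol between the separate, relaxed molecules of the two sides, in electronic energy at ωB97X-D/def2-SVP//B3LYP-D3(BJ)/def2-SVP in the gas phase. And the shift in the barrier? In electronic energy in the gas phase, the change from B3LYP-D3(BJ)/def2-SVP to ωB97X-D/def2-SVP//B3LYP-D3(BJ)/def2-SVP raises the barrier, counted from the separated molecules, by 10.2 kcal/mol.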